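`O=[C:7]=[CH:1]Br.C1[CH:6]=[CH:3]1`

Bonds C1-C3 and C7-C6 have to be made in `O=[C:7]=[CH:1]Br.C1[CH:6]=[CH:3]1>>O=[C:7]1[C@H:1](Br)[C@H:3]2C[C@@H:6]12`.

As drawn, from left to right, this step is a [2+2] cycloaddition of a ketene with an alkene to a cyclobutanone.

What are the two molecules on the left? The ketene is bromoketene: C7 carries the oxygen through one double bond and is joined to C1 through another, and C1 carries one bromine and one hydrogen. The alkene is cyclopropene, a ring of three carbons: C6 and C3, each with one hydrogen and joined by the double bond, and a methylene carbon linked to both.

What becomes of the two double bonds at the reacting atoms? C1-C7 drops to a single bond, and C6-C3 drops to a single bond. No bond breaks.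

What stands on the right? The product has a four-membered ring running through C7, C1, C3 and C6, with the carbonyl group at C7. The methylene carbon bridges C3 and C6, so a three-membered ring shares the C6-C3 bond with the four-membered ring. C1, C3 and C6 are drawn as stereocentres.

Each reaction energy is taken between the separate, relaxed molecules of the two sides; both levels are run on one set of geometries, from B3LYP-D3(BJ)/def2-SVP; electronic energies in the gas phase are used throughout.

The reaction energy of this step is -56.9 kcal/mol at M06-2X/def2-TZVP, -59.6 kcal/mol at ωB97M-V/def2-TZVP: the reaction energy shifts by -2.7 kcal/mol.

Within the class, over 85 counted steps, the same change of level shifts the reaction energy by -2.9 kcal/mol in the median, by -3.6 kcal/mol to -2.5 kcal/mol in eight of ten; among those counted, this step lies inside that span.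

Given a further step of the class, the estimate of the reaction energy at ωB97M-V/def2-TZVP is the value at M06-2X/def2-TZVP less 2.9 kcal/mol, with a margin of 0.7 kcal/mol (how far that span reaches from its median); the margin tells how well the one level can stand in for the other in this class, not how accurate either is.

Worked on this step, -56.9 kcal/mol less 2.9 kcal/mol makes -59.8 kcal/mol; at ωB97M-V/def2-TZVP the calculation gives -59.6 kcal/mol; the difference, 0.2 kcal/mol, is inside the margin.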